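Three bonds have to be made or broken in `C[Si](C)(C)O[C@H:8](C)[C:1](=O)[N:9]=[N+:5]=[N-:6]>>C[Si](C)(C)O[C@H:8](C)[N:9]=[C:1]=O.[N:5]#[N:6]`: C8-N9 forms, while C8-C1 and N9-N5 break. As drawn, from left to right, this step is a Curtius rearrangement.

The reactant `C[C@@H:8](O[Si](C)(C)C)[C:1](=O)[N:9]=[N+:5]=[N-:6]` is an acyl azide. Its carbonyl carbon, C1, is bonded to C8, to its oxygen and to N9, and N9 heads the chain of three nitrogen atoms N9, N5 and N6. As drawn, that chain carries a formal positive charge on N5 and a formal negative charge on N6. The products are the isocyanate `C[C@H](N=C=O)O[Si](C)(C)C` and dinitrogen, `N#N`, and neither carries a formal charge.

Read atom by atom, the step moves C8 from C1 to N9. C8 is the carbon that shifts, and it takes its substituents with it. It bears a hydrogen atom, a methyl group and an oxygen atom, and that oxygen is in turn bonded to a silicon atom with three methyl groups, making a trimethylsilyl ether. The oxygen therefore stands directly on a reacting atom, and the silicon stands one atom away from it. C8 is a stereocentre in both drawn structures, and in the drawing of the product N9 stands in the place that C1 holds in the reactant.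

At the other reacting atoms the substituents are few. C1 keeps its oxygen, and the carbon-oxygen double bond stays as drawn. In the product, C1 is bonded to two atoms, that oxygen and N9, and C1-N9 rises to a double bond. N9 parts from N5 and is then bonded to two carbon atoms, C1 and C8. The departing pair N5 and N6 leaves as a separate molecule, and N5-N6 rises to a triple bond.

The drawings fix the connectivity at the two ends of the step, and the account of the structures stays with that: one bond forms, two break, and two further bonds change their order, all in the same step.

A bond's progress is the share made of its change in Wiberg bond order from end to end of the path; the energies, electronic, in the gas phase, at B3LYP-D3(BJ)/def2-SVP, count from the minimum at the reactant end of the path. 32.9 kcal/mol is the barrier, -51.5 kcal/mol the reaction energy. The saddle point in numbers: C8-N9 2.26 Å (bond order 0.11), C8-C1 1.63 Å (bond order 0.74) and N9-N5 1.75 Å (bond order 0.53). There the three forming and breaking bonds have come 32% of their way on the mean; in its class, 165 steps computed alike, the median is 35% and eight of ten lie between 33% and 36%: this step lies at the lower edge of that span, within a point of its end. Halved at the median of their reaction energies, -47.7 kcal/mol, these steps show a median of 35% at the saddle points of the more downhill half and of 35% in the other half: within a point of each other: in this class the two halves do not part; this step is of the more downhill half. Three classes, computed alike and ordered by their median reaction energies, each with that median and, behind it, the median of how far the bonds have come at its saddle points: this step's own class, 165 steps: -47.7 kcal/mol, 35%; 251 steps of the kind a [2+2] cycloaddition of two ketenes to a 4-alkylidene beta-lactone (the diketene type): -30.8 kcal/mol, 33%; 46 steps of the kind a 1,3-shift of a silyl group from nitrogen to oxygen: +9.2 kcal/mol, 51%. A next step of this step's class has 2 points to allow for around the class's median: eight of ten or more of its steps keep within that. For steps of this kind the more reliable ωB97M-V/def2-TZVP puts the reaction energy about 8 kcal/mol lower than B3LYP-D3(BJ)/def2-SVP does, which would make it about -60 kcal/mol for this step. ωB97M-V/def2-TZVP also gives this step a barrier of 26.7 kcal/mol. At ωB97M-V/def2-TZVP the median reaction energy for this step's class would be about -56 kcal/mol in place of -47.7 kcal/mol.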